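`[H]/N=C(N)/[C:9](C)=[C:5](\[NH2:6])[CH3:1]`

Bonds to make and break: C1-C9 and C1-C5, in `[H]/N=C(N)/[C:9](C)=[C:5](\[NH2:6])[CH3:1]>>[H]/N=C(\N)[C:9](C)([C-:5]=[NH2+:6])[CH3:1]`. The steps of one class all share one pattern of changing bonds between the same elements; in this step a carbon-carbon bond forms, a carbon-carbon bond breaks, a carbon-nitrogen single bond becomes a double bond and a carbon-carbon double bond becomes a single bond; the members are steps that start from one molecule, taken from a public data set and computed anew. Of a structure only the changing bonds, and which of them have an atom in common, decide on membership; 10 non-hydrogen atoms is the largest member's size.

Reactant, for my own reference: an open chain built around the carbon-carbon double bond C9-C5, with no formal charge anywhere. C5 carries the methyl carbon C1 and the amino nitrogen N6, which has two hydrogens. C9 carries a second methyl group, unlabelled, and an amidine carbon. That amidine carbon is bonded to an amino group and to an imine nitrogen with one hydrogen. Neither C5 nor C9 bears a hydrogen.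

The methyl carbon C1 changes partner in this step: C1-C5 breaks and C1-C9 is the new bond. In the same step C9-C5 drops to a single bond and C5-N6 rises to a double bond. At the saddle point C1, C5 and C9 form a three-membered ring, with N6 outside it.

What is new in the product: C9 is a quaternary carbon, bearing two methyl groups, the amidine carbon and C5. C5 has just two neighbours, C9 and N6, and a formal negative charge. N6 has a formal positive charge.

In this class one molecule passes through the saddle point; its barriers here are measured from the minimum at the reactant end of the path, at B3LYP-D3(BJ)/def2-SVP, gas phase, on that level's own geometries and harmonic frequencies. The energy that vibrations keep at absolute zero, the zero-point energy, differs between starting point and saddle point: that difference is added to the electronic barrier. This step has an electronic barrier of 85.3 kcal/mol; with zero-point energy it stands at 83.5 kcal/mol: a correction of -1.8 kcal/mol. Counted over 110 of the class's steps, the correction has a median of -2.0 kcal/mol; the middle four fifths reach from -2.6 kcal/mol to -1.6 kcal/mol; the step told here lies inside that range. For a further step of the class: its electronic barrier less 2.0 kcal/mol, margin 0.6 kcal/mol: enough in at least four of five counted steps. Here: 83.3 kcal/mol with the median correction, 83.5 kcal/mol by the calculation: 0.2 kcal/mol apart, inside the margin.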